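`FC(F)(F)c1cccc([C:2]#[N+:5][N-:3][C:7](c2ccccc2)=[O:4])c1`

Read the bonds to make and break off the reaction as drawn, with C2-O4 as the one new bond: `FC(F)(F)c1cccc([C:2]#[N+:5][N-:3][C:7](c2ccccc2)=[O:4])c1>>FC(F)(F)c1cccc(-[c:2]2[o:4][c:7](-c3ccccc3)[n:3][n:5]2)c1`. As drawn, from left to right, this step is a ring closure of an N-acyl nitrile imine to a 1,3,4-oxadiazole.

As a synthetic chemist I start with what is on the page. The reactant is one open-chain molecule, and the whole change happens inside it, with no partner to bring in. Its working part is a chain of five atoms: C2, N5, N3, C7, O4. C2 is the carbon of a triple bond to N5, and it carries an aryl group, a benzene ring with a trifluoromethyl group in the meta position. N5 bears a formal positive charge and is singly bonded to N3. N3 bears a formal negative charge and is singly bonded to C7. C7 is a carbonyl carbon: it carries a plain phenyl group and has a double bond to O4. The two ends of the chain are C2 and O4, and C2-O4 forms between them.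

Three drawn bonds then change their order. C2-N5 drops to a double bond. C7-O4 drops to a single bond. N3-C7 rises to a double bond. No atom leaves, and the two nitrogens stay joined, so reactant and product are isomers. The product has a new five-membered ring of two carbons, two adjacent nitrogens and one oxygen, and the formal charges are gone. C2 now bears O4 and N5 and keeps its aryl group; C7 bears O4 and N3 and keeps its phenyl group.

Counted from the reactant at its lowest located minimum: electronic energies, gas phase, geometries from B3LYP-D3(BJ)/def2-SVP throughout. 8.2 kcal/mol at M06-2X/def2-TZVP, 4.9 kcal/mol at ωB97M-V/def2-TZVP: this step's barrier moves by -3.3 kcal/mol between the two. Its class, 44 steps computed alike, has a median of -3.3 kcal/mol for that change, with eight of ten from -3.6 kcal/mol to -3.2 kcal/mol: this step lies inside that span. In eight of ten or more of these steps the class's median, added to the barrier at M06-2X/def2-TZVP, gave the barrier at ωB97M-V/def2-TZVP to within 0.3 kcal/mol: on a next step of the class computed alike allow for that much. On this step itself 8.2 kcal/mol with the median added gives 4.9 kcal/mol, 0.0 kcal/mol from the 4.9 kcal/mol at ωB97M-V/def2-TZVP: within that allowance.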